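I read the drawings before anything else. The methyl member is `[H]/N=[C:8](/C)[CH2:9][CH:1](N)[NH2:2]`, the hydrogen member is `[H]/N=[CH:8]\[CH2:9][CH:1](N)[NH2:2]`. In both, C8 is the imine carbon. It carries the imine nitrogen, the methylene carbon C9, and the one group that varies: methyl in one, hydrogen in the other. C9 is bonded to C1, and C1 bears two amino groups, one of them N2. The whole step for the methyl member is `[H]/N=[C:8](/C)[CH2:9][CH:1](N)[NH2:2]>>N[CH:1]=[CH2:9].[H]/N=[C:8](/C)[NH2:2]`.

I list the changes. C8-N2 forms. C9-C8 breaks. C1-N2 breaks. C1-C9 rises to a double bond. Four reacting atoms, and they close a ring of four at the saddle point. The products are `C=CN` in both cases, plus `[H]/N=C(/C)N` or `[H]/N=C\N`.

Where does the varied group sit? Directly on C8, an atom that takes up one bond and gives up another.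

What would one expect from that? The forecaster reasoned that C8 at the saddle point would be surrounded by the imine nitrogen, C9 and N2 all at once, and that a methyl group there should cost something that a hydrogen does not. It reasoned that the methyl group would push electron density onto C8 and should blunt the pull on the incoming nitrogen. The forecaster judged any help from methyl to positive charge on C8 to be weak, because the arriving nitrogen was thought to compensate for the departing carbon. A single methyl group was expected to give a small gap.

Now I need energies. My convention: barriers are counted from the reactant as the data set optimised it on its own; unless something else is named they are given in electronic energy, in the gas phase, at B3LYP-D3/TZVP. The energies are the RGD1 data set's own, at B3LYP-D3/TZVP; the set assigned each saddle point to its reaction with a trained classifier and reports no path followed from any of them at a DFT level; bond orders and charges are ours, at B3LYP-D3(BJ)/def2-SVP on the data set's geometries.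

On the two barriers: the blind forecast that the hydrogen member would have the lower barrier holds: the barrier in electronic energy at B3LYP-D3/TZVP in the gas phase (above the reactant as the data set optimised it on its own) for the methyl member, 64.0 kcal/mol, is higher than that for the hydrogen member, 61.2 kcal/mol. The calculation gives the difference directly: the barrier in electronic energy at B3LYP-D3/TZVP in the gas phase (above the reactant as the data set optimised it on its own) of the methyl member lies 2.8 kcal/mol above that of the hydrogen member.

Next, the two saddle points, bond by bond. A word on terms: by bond order is meant the Wiberg bond order in the IAO basis, at B3LYP-D3(BJ)/def2-SVP on the data set's geometries.

The group stands on C8. I ask about the new bond to C8. The calculation finds that the share of its change in bond order that N2-C8 has made at the transition state of the hydrogen member, 62%, and the share of its change in bond order that C8-N2 has made at the transition state of the methyl member, 63%, are about the same. For its length, N2-C8 at the transition state of the hydrogen member, 1.62 Å, and C8-N2 at the transition state of the methyl member, 1.62 Å, are about the same.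

Then the other bond at C8. Here the share of its change in bond order that C9-C8 has made at the transition state of the hydrogen member, 20%, and that at the transition state of the methyl member, 21%, are about the same, and C9-C8 at the transition state of the hydrogen member, 1.64 Å, and that bond at the transition state of the methyl member, 1.66 Å, are about the same.

Then the bond one step removed, C1-N2. Here the share of its change in bond order that C1-N2 has made at the transition state of the hydrogen member, 58%, and that at the transition state of the methyl member, 60%, are about the same, and C1-N2 at the transition state of the hydrogen member, 2.04 Å, and that bond at the transition state of the methyl member, 2.07 Å, are about the same.

Within each member I compare the bonds. At the transition state of the methyl member, C8-N2 is further along than C9-C8, and at the transition state of the methyl member, C9-C8 is less advanced than C1-N2. At the transition state of the hydrogen member, N2-C8 is further along than C9-C8, and N2-C8 and C1-N2 are about equally far along at the transition state of the hydrogen member. On the position of the saddle point: the transition state is central in both members.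

What of the product side? The calculation finds that the reaction energy in electronic energy at B3LYP-D3/TZVP in the gas phase (between the molecules of the two sides, each as the data set optimised it on its own) for the hydrogen member, 8.3 kcal/mol, and that for the methyl member, 7.6 kcal/mol, are about the same.

On the size of the gap: the blind forecast of 2.0 kcal/mol for the gap by which the hydrogen member would lie below the other, both barriers taken in electronic energy at B3LYP-D3/TZVP in the gas phase (above the reactant as the data set optimised it on its own), came out 0.8 kcal/mol too small, which counts as a hit.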